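`C[C:7](C)([OH:5])[CH2:3][CH:2]=O`

Which of C2-O5, C3-C2, C7-O5 and C7-C3 have to be made and which broken in `C[C:7](C)([OH:5])[CH2:3][CH:2]=O>>C[C:7](C)=[CH2:3].O=[CH:2][OH:5]`, and how far does the barrier of this step differ between two kinds of calculation on one set of geometries? What changes in this step is this: a carbon-oxygen bond forms, a carbon-carbon bond breaks, a carbon-oxygen bond breaks and a carbon-carbon single bond becomes a double bond; the class of this step holds steps that start from one molecule, taken from two public data sets and computed anew, that share one pattern of such changes with it. For the class it counts which bonds change and which of them share an atom, nothing else in the molecule; no member has more than 10 non-hydrogen atoms.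

C2-O5 is the one bond that forms: it joins the hydroxyl oxygen O5 to the aldehyde carbon C2. C3-C2 breaks, which parts the methylene carbon C3 from the aldehyde carbon, and C7-O5 breaks, which takes the hydroxyl group off the tertiary carbon C7. C7-C3 rises to a double bond. The reactant `C[C:7](C)([OH:5])[CH2:3][CH:2]=O` is an open chain: C2 bears one hydrogen and the carbonyl oxygen, C3 stands between C2 and C7, and C7 carries two methyl groups and the hydroxyl group. At the saddle point the reacting atoms C2, O5, C7 and C3 form a ring of four atoms. The step gives two molecules. In `[CH2:3]=[C:7](C)C` the new double bond joins C7 to C3, which is now a methylene end. In `O=[CH:2][OH:5]` C2 now bears O5 as its hydroxyl group.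

On geometries from B3LYP-D3(BJ)/def2-SVP throughout: electronic energies in the gas phase, with barriers from the minimum at the reactant end of the path. This step's barrier is 55.7 kcal/mol at B3LYP/def2-SVP and 55.6 kcal/mol at B3LYP-D3(BJ)/def2-SVP: it moves by -0.1 kcal/mol. Its class, 343 steps computed alike, has a median of -0.1 kcal/mol for that change, with eight of ten from -0.8 kcal/mol to +0.4 kcal/mol: this step lies inside that span. The class's median move is small, -0.1 kcal/mol, so it is the allowance that counts; for a next step of this class computed alike, add the class's median to its barrier at B3LYP/def2-SVP and allow 0.7 kcal/mol either way for the barrier at B3LYP-D3(BJ)/def2-SVP: eight of ten or more of the counted steps lay inside. With nothing added this step's barriers at B3LYP/def2-SVP and at B3LYP-D3(BJ)/def2-SVP lie 0.1 kcal/mol apart; once the median is added the distance is 0.0 kcal/mol (the sum: 55.6 kcal/mol): within the allowance. This step is itself among the 343 steps counted.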